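`CCOc1ccc[c:2]([N+:5]#[C-:9])c1`

Which groups stand at the reacting atoms? C2 is a carbon of the benzene ring, and in `[C-:9]#[N+:5][c:2]1cccc(OCC)c1` it carries the isocyano group through N5, with C9 as the terminal atom. As drawn, N5 bears the formal plus charge and C9 the formal minus charge. The ethoxy group sits on the ring carbon meta to C2, so it stands on no reacting atom. In `CCOc1ccc[c:2]([C:9]#[N:5])c1` the same ring carbon carries the cyano group through C9, with N5 as the terminal atom. Hence C2-C9 forms and C2-N5 breaks.

As drawn, from left to right, this step is a rearrangement of an isocyanide to a nitrile.

Which end of the step should be the stable one? The forecaster expected the nitrile to be the stable side because its carbon would be tetravalent and the isocyanide end would stay divalent with a lone pair. It reasoned that the ethoxy group should shift neither the barrier nor the reaction energy by much because C2 would feel only a mild inductive effect.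

How hard should the passage between the two ends be? The forecaster reasoned that the triple bond would have to bend severely while the migrating carbon bridged both ends. It expected the ring to ease this bridging by giving electron density to it.

Now the height of the saddle point. What follows is electronic energy at ωB97M-V/def2-TZVP on geometries from B3LYP-D3(BJ)/def2-SVP in the gas phase wherever nothing else is named, with each barrier counted from the reactant at its lowest located minimum. The calculation gives a barrier of 38.3 kcal/mol in electronic energy above the reactant at its lowest located minimum at ωB97M-V/def2-TZVP//B3LYP-D3(BJ)/def2-SVP in the gas phase. The blind forecast of 37.0 kcal/mol for the barrier in electronic energy above the reactant at its lowest located minimum at ωB97M-V/def2-TZVP//B3LYP-D3(BJ)/def2-SVP in the gas phase came out 1.3 kcal/mol too low, which counts as a hit.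

How far apart do the two ends of the step lie? Between isocyanide and nitrile the calculation finds a reaction energy in electronic energy between the separate, relaxed molecules of the two sides at ωB97M-V/def2-TZVP//B3LYP-D3(BJ)/def2-SVP in the gas phase that comes to -19.7 kcal/mol. The blind forecast of -21.0 kcal/mol for the reaction energy in electronic energy between the separate, relaxed molecules of the two sides at ωB97M-V/def2-TZVP//B3LYP-D3(BJ)/def2-SVP in the gas phase came out 1.3 kcal/mol too low, which counts as a hit.

From which point is the climb counted? The step also shows a barrier of 37.1 kcal/mol in electronic energy above the minimum at the reactant end of the path at ωB97M-V/def2-TZVP//B3LYP-D3(BJ)/def2-SVP in the gas phase.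

How does the barrier move with the level of theory? On the geometries optimised at B3LYP-D3(BJ)/def2-SVP, the saddle point's and those of the minima on both sides, the barrier in electronic energy above the reactant at its lowest located minimum in the gas phase comes to 43.0 kcal/mol at B3LYP-D3(BJ)/def2-SVP, 40.1 kcal/mol at B3LYP/6-31G(d), 39.2 kcal/mol at M06-2X/def2-TZVP, 43.0 kcal/mol at ωB97X-D/def2-SVP and 38.3 kcal/mol at ωB97M-V/def2-TZVP. Three of these can be set against the geometry's own level. First, set against B3LYP-D3(BJ)/def2-SVP, B3LYP/6-31G(d)//B3LYP-D3(BJ)/def2-SVP lowers the barrier, counted from the reactant at its lowest located minimum, by 2.9 kcal/mol, both in electronic energy in the gas phase. Next, set against B3LYP-D3(BJ)/def2-SVP, M06-2X/def2-TZVP//B3LYP-D3(BJ)/def2-SVP lowers the barrier, counted from the reactant at its lowest located minimum, by 3.8 kcal/mol, both in electronic energy in the gas phase. Then, set against B3LYP-D3(BJ)/def2-SVP, ωB97X-D/def2-SVP//B3LYP-D3(BJ)/def2-SVP moves the barrier, counted from the reactant at its lowest located minimum, by 0.1 kcal/mol, which counts as about the same, both in electronic energy in the gas phase.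

What does a continuum around the molecule change? Two continuum models stand for each of two solvents. Going from the gas phase to a conductor-like polarizable continuum model of acetonitrile at B3LYP-D3(BJ)/def2-SVP, in electronic energy, moves the barrier, counted from the reactant at its lowest located minimum, by 0.1 kcal/mol, which counts as about the same. With the second model of the same solvent, going from the gas phase to the SMD (solvation model based on density) continuum model of acetonitrile at B3LYP-D3(BJ)/def2-SVP, in electronic energy, moves the barrier, counted from the reactant at its lowest located minimum, by 0.6 kcal/mol, which counts as about the same. Then for the other solvent, going from the gas phase to a conductor-like polarizable continuum model of toluene at B3LYP-D3(BJ)/def2-SVP, in electronic energy, moves the barrier, counted from the reactant at its lowest located minimum, by 0.1 kcal/mol, which counts as about the same. Finally, going from the gas phase to the SMD (solvation model based on density) continuum model of toluene at B3LYP-D3(BJ)/def2-SVP, in electronic energy, moves the barrier, counted from the reactant at its lowest located minimum, by 0.3 kcal/mol, which counts as about the same.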